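Which bonds have to be made and broken, and between which labelled atoms, on the way through `N#C[C:7]1=[CH:9][CH:5]=[CH:8]C1.CC1(C)CC(C)(C)[C:6]1=[S:2]>>CC1(C)CC(C)(C)[C:6]12[C@@:7]1(C#N)C[C@H:8]([CH:5]=[CH:9]1)[S:2]2`?

The bonds to make are C7-C6 and C8-S2. As drawn, from left to right, this step is a hetero-Diels-Alder reaction of a diene with a thiocarbonyl compound. Take the left side molecule by molecule. The diene is a five-membered carbon ring. Its double bonds are C7-C9 and C5-C8, the cyano group stands on C7, and one methylene carbon links C7 to C8. C9, C5 and C8 each carry one hydrogen. The thiocarbonyl compound is a four-membered carbon ring. C6 is the ring carbon that is double-bonded to S2, and S2 has no other partner. Each of the two ring neighbours of C6 carries two methyl groups, and a methylene carbon links those two neighbours.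

No pair of bonded atoms comes apart. On the product side, C6-S2 drops to a single bond, C7-C9 drops to a single bond and C5-C8 drops to a single bond, while C9-C5 rises to a double bond. The right side is one molecule. C7 carries C6, the cyano group, C9 and the methylene carbon. C8 carries S2, one hydrogen, C5 and the same methylene carbon, which now bridges C7 and C8. C6 carries S2, C7 and its two ring neighbours. It is the atom shared by the ring of the thiocarbonyl compound and a new ring that runs through C7, C9, C5, C8 and S2. The drawing fixes the configuration at C7 and at C8.

The comparison is of electronic energies in the gas phase; the geometries come from B3LYP-D3(BJ)/def2-SVP and stay the same at both levels; each reaction energy is taken between the separate, relaxed molecules of the two sides. For this step the calculation gives a reaction energy of -14.7 kcal/mol at M06-2X/def2-TZVP and of -18.4 kcal/mol at ωB97M-V/def2-TZVP; that is a shift of -3.7 kcal/mol. Within the class, over 160 counted steps, shifts run from -4.3 kcal/mol to -1.4 kcal/mol in eight cases of ten, with a median of -2.8 kcal/mol; this step, one of those counted, lies inside that span. For a further step in this class, the estimate of the reaction energy at ωB97M-V/def2-TZVP is the value at M06-2X/def2-TZVP less 2.8 kcal/mol; 1.5 kcal/mol is the margin, as far as that span reaches from the median; that margin is on the change of level alone; in this class the margin exceeds half of the median shift (1.5 kcal/mol against 2.8 kcal/mol): eight of ten counted steps shift the same way, by anything from -4.3 kcal/mol to -1.4 kcal/mol, so the rule gives the direction rather than the size. This step by the rule: -14.7 kcal/mol less 2.8 kcal/mol comes to -17.5 kcal/mol; the value computed at ωB97M-V/def2-TZVP is -18.4 kcal/mol, a gap of 0.9 kcal/mol, inside the margin; the rule aside, 3.7 kcal/mol separates the value at M06-2X/def2-TZVP from the value at ωB97M-V/def2-TZVP.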